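Which groups sit on and next to the reacting atoms of `COC(=O)[C:7](C)=[N+:4]=[N-:8].C[C:6]#[C:1]Br>>COC(=O)[C@@:7]1(C)[N:4]=[N:8][C:6](C)=[C:1]1Br`?

The step drawn here, read from left to right, is a 1,3-dipolar cycloaddition of a diazo compound to an alkyne.

What does the diazo compound carry? In `COC(=O)[C:7](C)=[N+:4]=[N-:8]` the chain C7, N4, N8 is joined by two double bonds, with a formal positive charge on N4 and a formal negative charge on N8. C7 is the carbon end of this chain. It bears a methyl group and a methyl ester group, whose carbonyl carbon is bonded directly to C7. N4 and N8 carry no further substituent.

What does the alkyne carry? In `C[C:6]#[C:1]Br` a triple bond joins C1 and C6. C1 bears the bromine atom and C6 bears a methyl group. Neither carbon of the triple bond has a hydrogen.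

Which atoms meet? Each end of the chain meets one carbon of the triple bond. Two bonds form: C7-C1, between the carbon that bears the ester group and the carbon that bears the bromine atom, and N8-C6, between the terminal nitrogen and the carbon that bears the methyl group. No bond breaks as drawn.

What happens to the bonds already there? C7-N4 drops to a single bond. C1-C6 drops from a triple to a double bond.

What is new in the product? `COC(=O)[C@@:7]1(C)[N:4]=[N:8][C:6](C)=[C:1]1Br` holds a ring of five atoms, closed by the two new bonds. The formal charges are gone. C7 is now a ring carbon with four single bonds, to the methyl group, the ester group, N4 and C1. C1 has its bromine atom and C6 its methyl group on the ring double bond.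

In this class two molecules meet at the saddle point; level, geometries and harmonic frequencies: B3LYP-D3(BJ)/def2-SVP, gas phase; both barriers count from the separated molecules. Zero-point energy is what a molecule's vibrations keep at absolute zero; a barrier takes in its change from starting point to saddle point. This reaction's barrier: 13.7 kcal/mol in electronic energy, 14.4 kcal/mol with zero-point energy; the correction is +0.7 kcal/mol. 227 reactions of the class are counted: their median correction is +0.8 kcal/mol, and four of five run from +0.5 kcal/mol to +1.2 kcal/mol. For a further reaction of the class: its electronic barrier plus 0.8 kcal/mol, margin 0.4 kcal/mol: enough in at least four of five counted reactions. Here: 14.5 kcal/mol by the sum, 14.4 kcal/mol by the calculation: 0.1 kcal/mol apart, inside the margin.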